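`C[O:5][C:2]Cl.COC[SiH:9](C)C`

C2-Si9 and C2-H9 have to be made and Si9-H9 has to be broken, all in this step as drawn: `C[O:5][C:2]Cl.COC[SiH:9](C)C>>COC[Si:9](C)(C)[C@@H:2](Cl)[O:5]C`.

As drawn, from left to right, this step is an insertion of a singlet carbene into the Si-H bond of a hydrosilane.

Left side, two molecules. The carbene is chloro(methoxy)carbene, with C2 as its carbene carbon; a chlorine and a methoxy group, attached through O5, are the substituents at C2, and C2 has only these two bonded atoms. The hydrosilane is (methoxymethyl)dimethylsilane, and its Si9 bears H9, two methyl groups and a methoxymethyl group. That arm has a methoxy oxygen of its own, unlabelled, one carbon away from Si9, and it is a different atom from O5.

Right side, one molecule: a silane in which a chloro(methoxy)methyl group has taken the place of H9 at Si9. The product therefore holds two methoxy groups, one on C2 and one on the arm.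

The three changing bonds run among just three atoms, C2, Si9 and H9, and both new bonds meet at C2. In the product, C2 has four bonded atoms, all different: chlorine, O5, Si9 and the former H9. C2 is a stereocentre there, drawn as one configuration. The left side has no stereocentre.

Energies, geometries and harmonic frequencies alike come from B3LYP-D3(BJ)/def2-SVP, gas phase; each reaction energy is the difference between the separate, relaxed molecules of the two sides: what the product side has, less what the reactant side has; throughout this class two molecules become one; ideal gases, 1 atm for each species, 298.15 K: so the free energies are defined; the entropy term is the step's change of entropy times minus the temperature, and entropy that is lost gives that term a plus sign. The correction of this step is +16.4 kcal/mol: its reaction energy is -66.4 kcal/mol in electronic energy and -50.0 kcal/mol in free energy. The entropy term, taken alone, is +12.4 kcal/mol: joining two molecules into one turns translation and rotation into vibration; the rest of the correction, +4.0 kcal/mol, is zero-point energy and thermal enthalpy. Over all 30,148 computed steps in which two molecules become one, whatever their class, none larger than 28 non-hydrogen atoms, the corrections have +18.1 kcal/mol as their median, and four in five of them lie from +16.0 kcal/mol to +19.8 kcal/mol; for a similar step of a class not counted here the rule by the count of molecules says: add 18.1 kcal/mol to its electronic reaction energy; margin 2.1 kcal/mol. The margin is too narrow for some kinds of joining, though, whose correction is only about 15 kcal/mol. Counting this class alone, 41 steps give a median correction of +16.6 kcal/mol, four in five between +15.4 kcal/mol and +18.3 kcal/mol; the step told here stands inside that range. The reaction energy in free energy of a further step of this class is estimated as its electronic reaction energy plus 16.6 kcal/mol, the margin being 1.7 kcal/mol (how far that range reaches from its median: at least four in five of the counted steps stay within that margin); the two margins come from how far the corrections scatter; the error of the level itself is in neither. For this step the count of molecules alone leads to -48.3 kcal/mol, the calculation to -50.0 kcal/mol: a gap of 1.7 kcal/mol, inside the count's margin of 2.1 kcal/mol. By the class's median, -66.4 kcal/mol plus 16.6 kcal/mol, the estimate for this step is -49.8 kcal/mol: a gap of 0.2 kcal/mol to the computed -50.0 kcal/mol, inside the class's margin of 1.7 kcal/mol; here the class's rule comes nearer.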